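A: Take the 4-bromophenyl member as drawn: `C[C:5](=[CH2:9])[CH-:7][N+:3]#[C:2]c1ccc(Br)cc1>>C[C:5]1=[CH:7][N:3]=[C:2](c2ccc(Br)cc2)[CH2:9]1`. C2 carries the aryl ring and is bonded to N3. N3 holds the formal positive charge, and its neighbour C7 holds the formal negative charge and one hydrogen. C7 is bonded to C5, which carries a methyl group and a double bond to the methylene end, C9.

B: So the aryl ring sits on one end of a five-atom chain, and the methylene group forms the other end. What happens to that chain in all six members?

A: One new bond forms, C2-C9, and it joins the two ends. The product, `C[C:5]1=[CH:7][N:3]=[C:2](c2ccc(Br)cc2)[CH2:9]1`, is a five-membered ring with one nitrogen in it. C7-C5 rises to a double bond. C5-C9 drops to a single bond. C2-N3 is drawn triple in the reactant and double in the product.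

B: And what differs from member to member?

A: The aryl ring on C2 and nothing else. Everything from N3 to C9 is drawn alike in all six. Five members hold their group on the ring position opposite the carbon bonded to C2: the 4-bromophenyl, 4-acetylphenyl, 4-nitrophenyl, 4-(trifluoromethyl)phenyl and 4-(methoxycarbonyl)phenyl members. The sixth is the 2-methoxyphenyl member, `[CH2:9]=[C:5](C)[CH-:7][N+:3]#[C:2]c1ccccc1OC`, with its methoxy group on the ring carbon next to the one bonded to C2.

B: Does any of these groups touch a reacting atom?

A: None does. Counted along the bonds, the methoxy oxygen stands three bonds from C2. In the other five, the atom that attaches the group to the ring stands five bonds from C2.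

B: Can those five be sorted further?

A: By the attaching atom, yes. The acetyl and methoxycarbonyl groups both attach through a carbonyl carbon, and the trifluoromethyl group attaches through a carbon bearing three fluorines. The nitro group attaches through nitrogen, and the fourth kind is a lone bromine atom.

B: Then the open question is the height of the climb to the ring closure. How high is it in each member, and how do the six line up?

A: A convention is needed here: energies are given in electronic energy at ωB97M-V/def2-TZVP//B3LYP-D3(BJ)/def2-SVP in the gas phase, unless something else is named, and a barrier is counted from the reactant at its lowest located minimum. The six barriers stand in rising order of the barrier in electronic energy above the reactant at its lowest located minimum at ωB97M-V/def2-TZVP//B3LYP-D3(BJ)/def2-SVP in the gas phase: the 4-nitrophenyl member, 9.7 kcal/mol, and the 4-(methoxycarbonyl)phenyl member, 10.4 kcal/mol, and the 4-acetylphenyl member, 10.6 kcal/mol, and the 4-(trifluoromethyl)phenyl member, 10.7 kcal/mol, and the 4-bromophenyl member, 10.7 kcal/mol, about the same; the 2-methoxyphenyl member, 12.5 kcal/mol.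

B: How wide is that set?

A: It covers a range of 2.8 kcal/mol between the lowest and the highest value of the barrier in electronic energy above the reactant at its lowest located minimum at ωB97M-V/def2-TZVP//B3LYP-D3(BJ)/def2-SVP in the gas phase in the series.

B: One other quantity at a time, then. What does the whole step release, member by member?

A: The reaction energies come out in rising order of the reaction energy in electronic energy between the separate, relaxed molecules of the two sides at ωB97M-V/def2-TZVP//B3LYP-D3(BJ)/def2-SVP in the gas phase: the 4-nitrophenyl member, -52.3 kcal/mol; the 4-(methoxycarbonyl)phenyl member, -51.0 kcal/mol, and the 4-acetylphenyl member, -51.0 kcal/mol, and the 4-(trifluoromethyl)phenyl member, -50.8 kcal/mol, and the 4-bromophenyl member, -50.3 kcal/mol, about the same; the 2-methoxyphenyl member, -49.0 kcal/mol.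

B: Now the saddle point itself. I want to ask how the new bond stands there, so what scale do we use?

A: For that, bond orders are Wiberg bond orders in the IAO basis, at B3LYP-D3(BJ)/def2-SVP.

B: Where on the path does the saddle point stand, and how far has C2-C9 come there?

A: In the calculation, the transition state is early in all six members. C2-C9 has covered 25% of the way to its product bond order at the transition state of the 4-nitrophenyl member, and C2-C9 has covered 25% of the way to its product bond order at the transition state of the 2-methoxyphenyl member.

B: And the distance between the two ends of the chain at that point?

A: The optimised structures of three members have C2-C9 measuring 2.45 Å at the transition state of the 4-(methoxycarbonyl)phenyl member, C2-C9 measuring 2.45 Å at the transition state of the 4-acetylphenyl member and C2-C9 measuring 2.45 Å at the transition state of the 4-(trifluoromethyl)phenyl member. Those of the other three have C2-C9 measuring 2.46 Å at the transition state of the 4-nitrophenyl member, C2-C9 measuring 2.45 Å at the transition state of the 4-bromophenyl member and C2-C9 measuring 2.44 Å at the transition state of the 2-methoxyphenyl member.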